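Which bonds change in `C[C@@H:3]1[O:2][CH:8]=[C:1]1c1cccnc1>>C/[CH:3]=[C:1](\c1cccnc1)[CH:8]=[O:2]`, and how high is the barrier of this step?

O2-C3 breaks, and it is the one bond lost as drawn. O2-C8 rises to a double bond. C1-C3 rises to a double bond. C8-C1 drops to a single bond. No bond forms between atoms that are unbonded in the reactant.

The reactant `C[C@@H:3]1[O:2][CH:8]=[C:1]1c1cccnc1` is a four-membered ring of three carbons and one oxygen, with a double bond between C1 and C8. C3 is the saturated ring carbon: it carries the methyl group and one hydrogen, and it is the one stereocentre of the molecule. C1 carries a six-membered ring with one nitrogen among its ring atoms, C8 carries a hydrogen, and O2 is bonded to C3 and to C8.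

The product `C/[CH:3]=[C:1](/[CH:8]=[O:2])c1cccnc1` is an open chain. C8, with its hydrogen, is an aldehyde carbon and O2 is the carbonyl oxygen. C1 still bears the nitrogen ring and is joined by a double bond to C3, which still bears the methyl group. The stereocentre at C3 is gone in the product, where the double bond C1-C3 carries a drawn geometry. The nitrogen ring stands outside the bonds that change: its six ring atoms are the same on both sides. Every atom of the reactant reappears in the product, so the step is the opening of a ring within one molecule.

What remains is the height of the barrier between the closed ring and the open chain.

No structure was relaxed in a solvent: each number there rests on single points at the gas-phase geometries and is set against the gas phase; energies are electronic, at B3LYP-D3(BJ)/def2-SVP, the barrier counted from the minimum at the reactant end of the path; 0.5 kcal/mol or less counts as about the same.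

The reactant end of this path is the closed ring, and the other end is the open-chain aldehyde.

The calculation finds a barrier of 23.3 kcal/mol in the gas phase for this ring opening.

In the conductor-like model acetonitrile lowers the barrier by 1.5 kcal/mol and toluene lowers it by 0.8 kcal/mol.

In SMD acetonitrile lowers the barrier by 1.3 kcal/mol and toluene lowers it by 0.6 kcal/mol.

Which of the two continuum models is used, the conductor-like one or SMD, moves the barrier by no more than 0.5 kcal/mol for either solvent.

The charges are IAO charges.

The labelled atoms are the ring atoms C1, O2, C3 and C8 as drawn in the reactant: O2-C3 breaks, O2-C8 rises to a double bond, C1-C3 rises to a double bond and C8-C1 drops to a single bond.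

The labelled atoms bear 0.16 e more charge, whatever its sign, at the transition state than at the reactant end of the path.

Take 100 steps computed alike whose labelled atoms bear over 0.10 e more charge, signs aside, at the transition state: acetonitrile in the conductor-like model lowers the barrier in 64 of them, leaves it about the same in 20 and raises it in 16; this step is among the 64 with the lower barrier; in SMD acetonitrile lowers this step's barrier.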